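Notes to self, drawing first. On the left stands `C/[N:9]=[CH:5]/[O:3][C:4](=O)C1CCCC1`: N9 carries a methyl group and a double bond to C5, C5 carries one hydrogen and O3, and O3 is bonded to the acyl carbon C4. On the right stands `C[N:9]([CH:5]=[O:3])[C:4](=O)C1CCCC1`. As drawn, from left to right, this step is a Mumm rearrangement. Besides O3, C4 holds its own doubly bonded oxygen and a cyclopentyl group. That group is a saturated ring of five carbons. In the left-hand molecule, N9 and C4 have no bond between them: C5 and O3 stand in the chain that links them. N9-C4 is the new bond on the right, and O3-C4 is lost: the acyl carbon C4 passes from O3 to N9. C5-O3 rises to a double bond, and C5-N9 drops to a single bond. O3 ends up bonded to C5 alone, which makes C5, with its hydrogen, a formyl carbon. N9 on the right has three carbon neighbours: the methyl carbon, C5 and C4. Two of these are carbonyl carbons, and the product is an imide.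
Electronic energies in the gas phase are used throughout; each reaction energy is taken between the reactant and the product, each at its lowest located minimum; both levels are run on one set of geometries, from B3LYP-D3(BJ)/def2-SVP. At B3LYP-D3(BJ)/def2-SVP this step's reaction energy is -21.5 kcal/mol; at ωB97M-V/def2-TZVP it is -18.7 kcal/mol; the shift is +2.8 kcal/mol. Among the 147 steps counted for this class, the shift has a median of +2.3 kcal/mol, eight of ten from +1.5 kcal/mol to +3.1 kcal/mol; this step is among those counted and lies inside that span. For a further step of this class, add 2.3 kcal/mol to its reaction energy at B3LYP-D3(BJ)/def2-SVP to estimate the one at ωB97M-V/def2-TZVP; 0.8 kcal/mol is the margin (how far that span reaches from its median); it is the shift's spread that the margin measures: how near either level comes to the true value is another matter. For this step the rule yields -21.5 kcal/mol plus 2.3 kcal/mol, that is -19.2 kcal/mol; the calculation at ωB97M-V/def2-TZVP has -18.7 kcal/mol, a gap of 0.5 kcal/mol, inside the margin.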